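In `C=[C:2]1[O:4][C:1](=O)[C@:8]1(C)C(F)F>>C=[C:2]=[O:4].C[C:8](C(F)F)=[C:1]=O`, C8-C2 and C1-O4 break, and C8-C1 and O4-C2 each rise to a double bond. As drawn, from left to right, this step is a [2+2] cycloreversion of a 4-alkylidene beta-lactone to two ketenes.

The reactant `C=[C:2]1[O:4][C:1](=O)[C@:8]1(C)C(F)F` is built on a four-membered ring of three carbons and one oxygen, and the atoms run round that ring in the order C1, C8, C2, O4. C1 is the carbonyl carbon of the lactone: it bears a doubly bonded oxygen outside the ring and is joined to the ring oxygen O4 and to C8. C2 stands on the other side of O4 and bears a methylene group through an exocyclic double bond. C8 is a quaternary carbon, bonded to C1 and C2 in the ring and carrying a methyl group and a difluoromethyl group; it is the one stereocentre in the drawn molecule. The two ring bonds that break lie opposite each other and share no atom, so the ring comes apart into two pieces of two ring atoms each, C2 with O4 and C8 with C1. The methylene group, the methyl group, the difluoromethyl group and the carbonyl oxygen all stay attached to the atoms that bear them in the reactant.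

No ring remains in either product. In `C=[C:2]=[O:4]`, C2 stands between its methylene group and O4, with a double bond to each. In `C[C:8](=[C:1]=O)C(F)F`, C1 stands between its oxygen and C8, and C8 bears the methyl and difluoromethyl groups and is no longer a stereocentre.

Counted from the reactant at its lowest located minimum: electronic energies, gas phase, geometries from B3LYP-D3(BJ)/def2-SVP throughout. +1.0 kcal/mol: by so much this step's barrier moves from M06-2X/def2-TZVP, 48.7 kcal/mol, to ωB97M-V/def2-TZVP, 49.7 kcal/mol. The class's own record, 55 steps computed alike: a median move of +0.5 kcal/mol, eight of ten from +0.1 kcal/mol to +1.0 kcal/mol: this step lies at the upper edge of that span. A small median move, +0.5 kcal/mol: what counts on a next step of this class computed alike is the allowance, 0.5 kcal/mol around the barrier at M06-2X/def2-TZVP with the median added: it held in eight of ten or more of these steps. On this step itself 48.7 kcal/mol with the median added gives 49.2 kcal/mol, 0.5 kcal/mol from the 49.7 kcal/mol at ωB97M-V/def2-TZVP: within that allowance; with nothing added the two barriers lie 1.0 kcal/mol apart; this step is one of the 55 steps counted.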